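Student: What can be said about this barrier before anything is computed for this molecule?

Tutor: Let us begin with that very question and with what the drawings alone tell us. The reactant is `CN1C[C@H]1C#N`, written with labels as `C[N:4]1[C@H](C#N)[CH2:2]1`. It is a ring of three atoms: the nitrogen N4, which carries a methyl group, a carbon that carries the cyano group, and the methylene carbon C2. H2 is one of the hydrogens on C2. The product is `C[NH+:4]1[C@H](C#N)[CH-:2]1`. Compare the two drawings atom by atom. The ring is still there, the methyl group and the cyano group stand where they stood, and only H2 has moved. C2-H2 breaks and N4-H2 forms. In the product N4 bears a formal positive charge, and C2 bears a formal negative charge. N4 and C2 are direct neighbours, so the hydrogen passes between two bonded atoms; N4, C2 and H2, the reacting atoms, form a ring of three atoms at the transition state.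

How high is the climb for such a shift? Before the energies, the convention: the level is ωB97M-V/def2-TZVP//B3LYP-D3(BJ)/def2-SVP in the gas phase and the energies are given in electronic energy, unless something else is named; a barrier is counted from the minimum at the reactant end of the path. For this molecule the calculation finds a barrier of 69.1 kcal/mol in electronic energy above the minimum at the reactant end of the path at ωB97M-V/def2-TZVP//B3LYP-D3(BJ)/def2-SVP in the gas phase. The product with its two formal charges lies at a reaction energy of 50.6 kcal/mol in electronic energy between the minima at the two ends of the path at ωB97M-V/def2-TZVP//B3LYP-D3(BJ)/def2-SVP in the gas phase. As for the place of the top on the path, the saddle point is late.

Now back to your question. How close does one come to that barrier with nothing but a collection of related reactions? That depends on what counts as related.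

The class is defined by the bonds that form and break (N4-H2 forms, and C2-H2 breaks), by one reactant molecule and by the data set of Grambow, Pattanaik and Green, computed anew at B3LYP-D3(BJ)/def2-SVP; nothing else is shared by rule. The numbers of the class are counted over 52 of the reactions of this class from the data set of Grambow, Pattanaik and Green that we have computed anew, drawn by lot, each with a path of our own that joins its two ends.

Over that set the calculations yield a median barrier of the class of 75.6 kcal/mol in electronic energy above the minimum at the reactant end of the path. That median is the anchor; it is a statistic of the set and is a different thing from the barrier of this reaction. Toward the bottom of the spread stands a 10th-percentile barrier of the class of 66.1 kcal/mol. The energies of reaction in the set have a median reaction energy of the class of 49.7 kcal/mol in electronic energy.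

What does the card say for our molecule when our molecule is taken out of the count? Here the class card's estimate of 75.7 kcal/mol for the barrier in electronic energy above the minimum at the reactant end of the path at ωB97M-V/def2-TZVP//B3LYP-D3(BJ)/def2-SVP in the gas phase, made without this reaction, came out 6.6 kcal/mol too high. That estimate is a statistic over other reactions and is a different thing from a calculation of this one. How good is the card at this game over its own set? The count gives a mean absolute error of 7.1 kcal/mol for the card's own estimate of the barrier in electronic energy (the median of the other members), each member left out in turn.

The same game can be played with the geometry of the saddle point. How long are the two changing bonds there? For the breaking bond the set has a median C2-H2 length of 1.39 Å at the transition states of the class and a 90th-percentile C2-H2 length of 1.60 Å; for the forming bond it has a 10th-percentile N4-H2 length of 1.14 Å. For the nitrogen side of our molecule, the class card's estimate of 1.19 Å for N4-H2 at the transition state, made without this reaction, came out 0.04 Å too long. For the carbon side, the class card's estimate of 1.39 Å for C2-H2 at the transition state, made without this reaction, came out 0.02 Å too short. The optimised saddle point of this reaction itself has 1.15 Å for N4-H2 and 1.41 Å for C2-H2 at the transition state.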